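`c1coc([CH2:3]/[CH:10]=[CH:6]\[CH:4]=[CH:8]/[CH:5]=[CH2:1])n1>>c1coc(/[CH:3]=[CH:10]/[CH:6]=[CH:4]\[CH:8]=[CH:5]/[CH3:1])n1`

`C1CC([CH2:3]/[CH:10]=[CH:6]\[CH:4]=[CH:8]/[CH:5]=[CH2:1])C1>>C1CC(/[CH:3]=[CH:10]/[CH:6]=[CH:4]\[CH:8]=[CH:5]/[CH3:1])C1`

Read from left to right, both reactions drawn here are of one class: each is a [1,7]-sigmatropic hydrogen shift.

The oxazol-2-yl member and the cyclobutyl member differ in one group, the one bonded directly to C3, a reacting atom that loses a bond in the reaction. The oxazol-2-yl group is a five-membered ring holding one oxygen and one nitrogen atom, joined through the ring carbon that stands between these two heteroatoms; the cyclobutyl group is a saturated four-membered carbon ring. Each reactant is an open chain of seven carbon atoms with three double bonds, running from C3 through C10, C6, C4, C8 and C5 to C1. C1 is the terminal methylene carbon, and C3 is the saturated carbon at the other end of the chain, carrying H3. In both members, H3-C1 forms and H3-C3 breaks. Along the chain, C3-C10, C6-C4 and C8-C5 each rise to a double bond, while C10-C6, C4-C8 and C5-C1 each drop to a single bond. Each product is again an open chain with three double bonds, now with its ring group on a doubly bonded C3 and a methyl group at C1.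

Two barriers that lie 1.0 kcal/mol or less apart count as too close to call; the two barriers have the same kind of zero: the reactant at its lowest located minimum; no structure is optimised anew for either level: the geometries are those of B3LYP-D3(BJ)/def2-SVP; the numbers compared are electronic energies in the gas phase.

At B3LYP/def2-SVP, the oxazol-2-yl member has a barrier of 19.2 kcal/mol and the cyclobutyl member one of 23.0 kcal/mol: the oxazol-2-yl member has the lower barrier, by 3.8 kcal/mol.

At B3LYP-D3(BJ)/def2-SVP the calculation gives 17.1 kcal/mol for the oxazol-2-yl member and 20.7 kcal/mol for the cyclobutyl member; between the two lies a gap of 3.6 kcal/mol, the oxazol-2-yl member being the lower.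

The change from B3LYP/def2-SVP to B3LYP-D3(BJ)/def2-SVP moves the oxazol-2-yl member's barrier by -2.1 kcal/mol and the cyclobutyl member's by -2.3 kcal/mol: the gap (the cyclobutyl member's barrier less the oxazol-2-yl member's) goes from +3.8 kcal/mol to +3.6 kcal/mol and so moves by 0.2 kcal/mol.

For the 164 pairs counted in this class, which 66 reactions make up, the median size of a barrier's move is 2.3 kcal/mol, that of a gap's move 0.3 kcal/mol; 0.5 kcal/mol or less is the move of eight gaps in ten; 94 of the pairs have a gap that is called at B3LYP/def2-SVP: at B3LYP-D3(BJ)/def2-SVP the order is kept in 88 of these, turned round in 1 and too close to call in 5; this pair is one of those counted.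

Where a further pair of the class comes in, the gap at B3LYP-D3(BJ)/def2-SVP is usually found within 0.5 kcal/mol of the gap at B3LYP/def2-SVP; a barrier by itself moves by 2.3 kcal/mol in the median, at least twice as far as a gap (0.3 kcal/mol); these numbers leave aside how near either level comes to the truth.

With 0.2 kcal/mol, the move of this pair's gap lies within the allowance of 0.5 kcal/mol; and the order stands: the lower barrier is the oxazol-2-yl member's at B3LYP/def2-SVP and at B3LYP-D3(BJ)/def2-SVP.

How often such an estimate holds was counted on some computed cases of the class; for further cases it may hold less often.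

On the same geometries the more reliable ωB97M-V/def2-TZVP gives barriers of 24.4 kcal/mol for the oxazol-2-yl member and 26.9 kcal/mol for the cyclobutyl member.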